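A: Start with the bonds. In `N[C:9](=O)[N:3](O)[O:7][CH3:5]` the hydrogen H5 sits on the methyl carbon C5, and the carbonyl carbon C9 is attached to N3. C9-H5 forms, C5-H5 breaks, and N3-C9 breaks.

B: And what is left once those changes are made?

A: There are two fragments. C9 keeps its amino group and its oxygen and now carries the former H5, which gives `NC=O`. The other fragment is `[CH2-:5]/[O+:7]=[N:3]/O`, where N3 still holds its hydroxyl group, O7 is drawn with a positive formal charge and C5 with a negative one.

B: H5 has to reach C9 from C5. Which atoms lie between them?

A: C5 is bonded to O7, O7 to N3, and N3 to C9. With H5 bridging the two carbons, the reacting atoms form a ring of five atoms at the saddle point.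

B: Where were the structures found?

A: The saddle point and the minima on both sides were optimised at B3LYP-D3(BJ)/def2-SVP in the gas phase. Every other level is a single point on those geometries.

B: Then two things are open. How high is the barrier for this hydrogen transfer, and how does the number differ among the levels applied to this saddle point?

A: A convention comes before any energy: what follows is electronic energy at B3LYP-D3(BJ)/def2-SVP in the gas phase wherever nothing else is named, with each barrier counted from the minimum at the reactant end of the path.

B: Good. Now the barrier at the geometry's own level.

A: For this hydrogen transfer the calculation finds a barrier in electronic energy above the minimum at the reactant end of the path at B3LYP-D3(BJ)/def2-SVP in the gas phase that comes to 66.4 kcal/mol.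

B: And the single points, one level at a time?

A: The next level yields a barrier in electronic energy above the minimum at the reactant end of the path at M06-2X/def2-TZVP//B3LYP-D3(BJ)/def2-SVP in the gas phase that comes to 76.3 kcal/mol.

B: The remaining one?

A: There the same saddle point has a barrier in electronic energy above the minimum at the reactant end of the path at ωB97M-V/def2-TZVP//B3LYP-D3(BJ)/def2-SVP in the gas phase that comes to 74.7 kcal/mol.

B: The products are drawn with separated formal charges. What does the reaction energy come to?

A: At the geometry's own level the computed value is a reaction energy in electronic energy between the minima at the two ends of the path at B3LYP-D3(BJ)/def2-SVP in the gas phase that comes to 51.6 kcal/mol. The first single point has a reaction energy in electronic energy between the minima at the two ends of the path at M06-2X/def2-TZVP//B3LYP-D3(BJ)/def2-SVP in the gas phase that comes to 62.3 kcal/mol. The second has a reaction energy in electronic energy between the minima at the two ends of the path at ωB97M-V/def2-TZVP//B3LYP-D3(BJ)/def2-SVP in the gas phase that comes to 61.5 kcal/mol.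

B: Now the shifts of the barrier against the geometry's own level, in the same order.

A: Set against B3LYP-D3(BJ)/def2-SVP, M06-2X/def2-TZVP//B3LYP-D3(BJ)/def2-SVP raises the barrier, counted from the minimum at the reactant end of the path, by 9.9 kcal/mol, both in electronic energy in the gas phase.

B: And the other?

A: Set against B3LYP-D3(BJ)/def2-SVP, ωB97M-V/def2-TZVP//B3LYP-D3(BJ)/def2-SVP raises the barrier, counted from the minimum at the reactant end of the path, by 8.3 kcal/mol, both in electronic energy in the gas phase.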